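Look at the reacting atoms in `CC[N+:9](=[CH2:2])[O-:4].C/[CH:7]=[N:1]/C>>CC[N:9]1[CH2:2][C@@H:7](C)[N:1](C)[O:4]1`: what does each one carry? On the left, N9 bears an ethyl group and the formal positive charge, C2 is a methylene end, and O4 bears the formal negative charge. In the partner, C7 bears a methyl group and one hydrogen, and N1 bears a methyl group. As drawn, from left to right, this step is a 1,3-dipolar cycloaddition of a nitrone to an imine. This way round is one of two ways in which these two partners could add; calculation alone does not settle which way such partners take in an experiment. What is new on the right? You find two new bonds: C2-C7 forms, and O4-N1 forms. And what is gone? The double bond C2-N9 drops to a single bond, and the double bond C7-N1 drops to a single bond. The product, `CC[N:9]1[CH2:2][C@@H:7](C)[N:1](C)[O:4]1`, is one neutral molecule: a five-membered ring of N9, C2, C7, N1 and O4, in which O4 links the two nitrogens and C7 is drawn as a stereocentre. Each reaction energy is taken between the separate, relaxed molecules of the two sides; all energies are electronic energies in the gas phase; one set of geometries, optimised at B3LYP-D3(BJ)/def2-SVP, serves both levels. This step's reaction energy reads 3.0 kcal/mol at B3LYP-D3(BJ)/def2-SVP and -0.4 kcal/mol at ωB97M-V/def2-TZVP; the shift is -3.4 kcal/mol; the reaction energy's sign turns between the two levels. Within the class, over 73 counted steps, shifts run from -5.4 kcal/mol to -1.5 kcal/mol in eight cases of ten, with a median of -2.9 kcal/mol; this step, not one of those counted, lies inside that span. On a further step of the class, the reaction energy at ωB97M-V/def2-TZVP is estimated as the one at B3LYP-D3(BJ)/def2-SVP less 2.9 kcal/mol; the margin is 2.5 kcal/mol (how far the span above reaches from its median); such a margin covers the move from one level to the other and says nothing of the error left at the second. On this step: 3.0 kcal/mol less 2.9 kcal/mol gives 0.1 kcal/mol; at ωB97M-V/def2-TZVP the calculation gives -0.4 kcal/mol, 0.5 kcal/mol away, inside the margin.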